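This case begins with what a forecaster could inspect: the structures, the list of bonds that change, the level and the medium. No energy, no length and no bond order of the calculation was open to it. The reactant `CC[C:5]1=[CH:8][C@@H:3]2CC[C@H:6]1[C:4]2=[O:9]` is a bridged bicyclic ketone. Its carbonyl carbon C4 is bonded to the two bridgeheads C3 and C6, and it spans a six-membered ring made of C3, C8, C5, C6 and two methylene carbons. An ethyl group stands on C5, and C5 and C8 share the double bond of the ring. In the step, C3-C4 and C6-C4 break and carbon monoxide departs. C3-C8 and C5-C6 rise to double bonds, and C8-C5 drops to a single bond. The ring that remains is the cyclohexadiene `CCC1=CCCC=C1`.

The forecaster thought the one-carbon bridge would hold the carbonyl carbon at a cramped angle. It reasoned that the product side would gain a second conjugated double bond and a free triple-bonded diatomic. Those gains should make the step strongly exothermic, and a low barrier should go with that. The barrier was expected to lie well beneath that of an ordinary carbon-carbon homolysis.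

The forecaster assumed that the two breaking bonds need not stretch equally. Stretching C3-C4 should let radical character at C3 spread over C8 onto the ethyl-bearing C5. Stretching C6-C4 would put the ethyl group on the central carbon of the three-carbon array, which should help less. The forecaster concluded that C3-C4 would stand further out than C6-C4 at the saddle point. Both bonds were expected to lie well beyond their equilibrium length. A strongly exothermic step with a low barrier should also pass its saddle point early, with a structure closer to the reactant than to the separated products.

The height of the barrier is the first thing to test. Barriers are counted from the reactant at its lowest located minimum; unless something else is named they are given in electronic energy, in the gas phase, at ωB97M-V/def2-TZVP//B3LYP-D3(BJ)/def2-SVP. Several functionals can be set side by side on one set of structures. On the geometries optimised at B3LYP-D3(BJ)/def2-SVP, the saddle point's and those of the minima on both sides, the barrier in electronic energy above the reactant at its lowest located minimum in the gas phase comes to 34.9 kcal/mol at B3LYP-D3(BJ)/def2-SVP, 36.3 kcal/mol at M06-2X/6-311+G(d,p), 36.3 kcal/mol at M06-2X/def2-TZVP, 42.0 kcal/mol at PBE0-D3(BJ)/def2-SVP and 38.8 kcal/mol at ωB97M-V/def2-TZVP. The blind forecast of 17.0 kcal/mol for the barrier in electronic energy above the reactant at its lowest located minimum at ωB97M-V/def2-TZVP//B3LYP-D3(BJ)/def2-SVP in the gas phase lies 21.8 kcal/mol under the calculated value.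

A separate question is what a surrounding medium does to this climb. Going from the gas phase to the SMD (solvation model based on density) continuum model of toluene at B3LYP-D3(BJ)/def2-SVP, in electronic energy, raises the barrier, counted from the reactant at its lowest located minimum, by 2.3 kcal/mol. Going from the gas phase to the SMD (solvation model based on density) continuum model of acetonitrile at B3LYP-D3(BJ)/def2-SVP, in electronic energy, raises the barrier, counted from the reactant at its lowest located minimum, by 3.1 kcal/mol.

The geometry comes next, and the starting structure gives the reference. It has C3-C4 measuring 1.55 Å at the reactant end of the path and C6-C4 measuring 1.55 Å. Now the transition state itself. The optimised structure has C3-C4 measuring 2.12 Å at the transition state. The forecast of 2.15 Å for C3-C4 is 0.03 Å longer than the calculated value and counts as a hit. The same structure has C6-C4 measuring 2.09 Å. The forecast of 1.95 Å for C6-C4 is 0.14 Å shorter than the calculated value and counts as a hit.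

Lengths describe this structure in one way, and its electronic structure describes it in another. By bond order is meant the Wiberg bond order in the IAO basis, by charge the IAO charge, at B3LYP-D3(BJ)/def2-SVP. The bond order of C3-C4 at the transition state, 0.38, and that of C6-C4, 0.40, are about the same. Within the ring, the structure carries a C3-C8 bond order of 1.40 at the transition state, a C5-C6 bond order of 1.36 and a C8-C5 bond order of 1.39. The departing carbonyl unit shows a C4-O9 bond order of 2.22. The carbonyl carbon itself goes from a charge of 0.40 e on C4 at the reactant end of the path to a charge of 0.19 e on C4 at the transition state.

There remains the course of the path as a whole. The path has a single stage, and along the path C3-C4 and C6-C4 change together. C3-C4 stands at 58% of its change in bond order at the transition state, and C6-C4 stands at 56% of its change in bond order. At the transition state, C3-C4 and C6-C4 are about equally far along. The two breaking bonds have made 57% of their change in bond order on average at the transition state. The blind forecast that the transition state would be early does not hold: the saddle point is central.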